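`C1CC1[N+:2](=[CH2:7])[O-:3].FC(F)(F)[C:6]#[CH:1]`

How far along its path does the saddle point of this step lie, and does the step go with others of its class?

The ring in which the bonds change is made of five reacting atoms at the saddle point, C7, N2, O3, C6 and C1, and they come from this reaction: `C1CC1[N+:2](=[CH2:7])[O-:3].FC(F)(F)[C:6]#[CH:1]>>FC(F)(F)[C:6]1=[CH:1][CH2:7][N:2](C2CC2)[O:3]1`.

As drawn, from left to right, this step is a 1,3-dipolar cycloaddition of a nitrone to an alkyne.

Let us walk around those atoms, one molecule at a time. The nitrone is `[CH2:7]=[N+:2]([O-:3])C1CC1`. Its N2 carries the formal positive charge and three groups: a double bond to C7, a single bond to O3, and a cyclopropyl group. C7 is a methylene end, with two hydrogens on it. O3 carries the formal negative charge and is bonded to N2 alone.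

The alkyne is `[CH:1]#[C:6]C(F)(F)F`. Its two reacting atoms differ in what they bear. C1 is the terminal carbon and has one hydrogen. C6 bears the trifluoromethyl group.

Now the product, `FC(F)(F)[C:6]1=[CH:1][CH2:7][N:2](C2CC2)[O:3]1`. Count around its ring and you meet five atoms, closed by two new connections. C7-C1 forms, joining the methylene end to the hydrogen-bearing alkyne carbon. O3-C6 forms, joining the oxygen to the carbon with the trifluoromethyl group. That is the orientation as drawn: the methylene carbon goes to the terminal carbon, and the oxygen goes to the substituted one.

Two drawn bonds change in multiplicity as well. C7-N2 drops to a single bond. C1-C6 goes from the triple bond of the alkyne to the double bond of the product. The formal charges are gone from the drawing of the product, where N2 has three single bonds, to C7, to O3 and to the cyclopropyl group.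

Look next at what stays on the reacting atoms. C7 still has its two hydrogens and now stands between N2 and C1. C1 still has its hydrogen. C6 still bears the trifluoromethyl group and now also bears O3. The cyclopropyl group is still on N2, and its three-membered ring is drawn the same on both sides of the arrow.

Energies are electronic, at B3LYP-D3(BJ)/def2-SVP in the gas phase, counted from the complex of the two partners; how far a bond has come means the share made of its change in Wiberg bond order between the path's two ends. 9.7 kcal/mol up to the saddle point, -45.7 kcal/mol from end to end of the path. At the saddle point C7-C1 measures 2.18 Å (bond order 0.36) and O3-C6 measures 2.13 Å (bond order 0.29). 30%: so far, on the mean, the two forming bonds have come at the saddle point; over 223 steps of the class, computed alike, the median is 31%, and the middle eight tenths run from 28% to 33%: this step lies inside that span. Of these steps the half with a reaction energy of -43.3 kcal/mol or under has its saddle points at a median of 29%, the other half at 32%: in this class the bonds have come less far at the saddle points of the more downhill steps; this step is of the more downhill half. Three classes computed alike, in the order of their median reaction energies, each with that median and with the median of how far the bonds have come at its saddle points: this step's own class, 223 steps: -43.3 kcal/mol, 31%; 43 steps of the kind a retro-Diels-Alder loss of an alkene from a bicyclooctadiene to an arene: -10.3 kcal/mol, 50%; 128 steps of the kind a loss of dihydrogen from a five-membered ring (a 1,4-elimination across the ring): +10.1 kcal/mol, 47%. Within 3 points of the median of this step's class: there lie eight of ten or more of its steps, and so much a next step of the class has to allow for; less far the more downhill that next step is.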